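The bonds to be made and broken, named by their atom labels, are read from the reaction as drawn: `C[C:2](=[O:10])[C:9](C(F)F)=[C:4]=[O:5].C[C:8]#[C:3]C>>C[c:2]1[o:10][c:8](C)[c:3](C)[c:4](=[O:5])[c:9]1C(F)F`. As drawn, from left to right, this step is a [4+2] cycloaddition of an alpha-oxoketene with an alkyne to a 4H-pyran-4-one. Two bonds form, O10-C8 and C4-C3, and each joins an atom of one molecule to an atom of the other. No pair of bonded atoms comes apart on the way from left to right: the bonds that are gone are multiple bonds, which stand on the product side as bonds of lower drawn order. The first molecule on the left is an open chain. Its ketene carbon C4 is double-bonded to O5 and to C9, and C9 bears a difluoromethyl group and is singly bonded to C2. C2 is a carbonyl carbon, double-bonded to O10 and bearing a methyl group. The second molecule is the alkyne, whose carbons C8 and C3 share a triple bond and bear one methyl group each. The right side holds a single molecule, a six-membered ring of O10, C8, C3, C4, C9 and C2, with O10 as its one ring oxygen and O5 outside the ring on C4. O10-C2 drops to a single bond, C2-C9 rises to a double bond, C9-C4 drops to a single bond, and C8-C3 becomes a double bond. The geometries come from B3LYP-D3(BJ)/def2-SVP and stay the same at both levels; by reaction energy is meant the difference between the separate, relaxed molecules of the two sides; the comparison is of electronic energies in the gas phase. For this step the calculation gives a reaction energy of -64.2 kcal/mol at B3LYP-D3(BJ)/def2-SVP and of -55.4 kcal/mol at B3LYP-D3(BJ)/def2-TZVP, a shift of +8.8 kcal/mol. Over 277 counted steps of this class, the shift has a median of +7.7 kcal/mol, eight of ten from +7.0 kcal/mol to +8.8 kcal/mol; this step is among those counted and lies at the upper end of that span. For a further step of this class, the class's rule gives that step's reaction energy at B3LYP-D3(BJ)/def2-TZVP as the one at B3LYP-D3(BJ)/def2-SVP plus 7.7 kcal/mol; 1.1 kcal/mol is the margin, that span's farthest reach from its median; the margin is on the shift between the two levels alone, not on how accurate either level is. Worked on this step, -64.2 kcal/mol plus 7.7 kcal/mol makes -56.5 kcal/mol; the calculation at B3LYP-D3(BJ)/def2-TZVP has -55.4 kcal/mol, a gap of 1.1 kcal/mol, inside the margin.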